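What has to be known first is what sits where in `C[S@:9](=[N:4]S(=O)(=O)CC#N)[C:6](C)(C)[CH3:5]>>C[S:9][NH:4]S(=O)(=O)CC#N.C[C:6](C)=[CH2:5]`. S9 carries a methyl group and C6, the central carbon of a tert-butyl group. As drawn, S9 is doubly bonded to N4. N4 carries a sulfonyl group, and a methylene links that sulfonyl group to a cyano group. C5 is one of the three methyl carbons on C6, and H5 is one of its hydrogens.

The step drawn here, read from left to right, is a syn elimination of a sulfilimine over five centres, the nitrogen taking the beta hydrogen, giving an alkene and a sulfenamide.

Which bonds have to change? H5-N4 forms, H5-C5 breaks, C6-S9 breaks, N4-S9 drops to a single bond, and C5-C6 rises to a double bond.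

How hard should that be? The forecaster reasoned that partial positive character at the tertiary carbon C6 would be stabilised as C6-S9 lengthened. The sulfonyl group should make N4 a weaker base, but it should also weaken the sulfur-nitrogen double bond. The forecaster concluded that the barrier would be moderate. The forecaster reasoned that a weak carbon-sulfur bond would be exchanged for a carbon-carbon pi bond and a nitrogen-hydrogen bond. It expected the reaction to be modestly downhill in electronic energy.

A sceptic asks next which energy is meant. The setting, unless another is named: electronic energy, ωB97M-V/def2-TZVP//B3LYP-D3(BJ)/def2-SVP, the gas phase, with a barrier measured from the reactant at its lowest located minimum. For the saddle point, the calculation gives a barrier of 33.4 kcal/mol in electronic energy above the reactant at its lowest located minimum at ωB97M-V/def2-TZVP//B3LYP-D3(BJ)/def2-SVP in the gas phase. The blind forecast of 26.0 kcal/mol for the barrier in electronic energy above the reactant at its lowest located minimum at ωB97M-V/def2-TZVP//B3LYP-D3(BJ)/def2-SVP in the gas phase was 7.4 kcal/mol too low.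

Does that figure survive a change in the kind of energy? With zero-point energy, the step has a barrier of 30.0 kcal/mol in electronic energy with zero-point energy above the reactant at its lowest located minimum at ωB97M-V/def2-TZVP//B3LYP-D3(BJ)/def2-SVP in the gas phase. The enthalpy entry is a barrier of 30.0 kcal/mol in enthalpy above the reactant at its lowest located minimum at ωB97M-V/def2-TZVP//B3LYP-D3(BJ)/def2-SVP in the gas phase. Free energy comes as a barrier of 29.8 kcal/mol in free energy (harmonic, 1 atm) above the reactant at its lowest located minimum at ωB97M-V/def2-TZVP//B3LYP-D3(BJ)/def2-SVP in the gas phase. Treating the low modes after Grimme yields a barrier of 29.7 kcal/mol in free energy (low modes after Grimme, 1 atm) above the reactant at its lowest located minimum at ωB97M-V/def2-TZVP//B3LYP-D3(BJ)/def2-SVP in the gas phase.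

One choice remains open here. A standard state is the reference concentration or pressure to which the free energy of a dissolved species is referred. Changing that reference, the step shows a barrier of 29.8 kcal/mol in free energy (harmonic, 1 M) above the reactant at its lowest located minimum at ωB97M-V/def2-TZVP//B3LYP-D3(BJ)/def2-SVP in the gas phase. The low-mode treatment then has a barrier of 29.7 kcal/mol in free energy (low modes after Grimme, 1 M) above the reactant at its lowest located minimum at ωB97M-V/def2-TZVP//B3LYP-D3(BJ)/def2-SVP in the gas phase.

What do these corrections look like at the level of the geometries? Going from electronic energy to electronic energy with zero-point energy at B3LYP-D3(BJ)/def2-SVP in the gas phase lowers the barrier, counted from the reactant at its lowest located minimum, by 3.4 kcal/mol. For enthalpy, going from electronic energy to enthalpy at B3LYP-D3(BJ)/def2-SVP in the gas phase lowers the barrier, counted from the reactant at its lowest located minimum, by 3.4 kcal/mol. Going from electronic energy to free energy (harmonic, 1 atm) at B3LYP-D3(BJ)/def2-SVP in the gas phase lowers the barrier, counted from the reactant at its lowest located minimum, by 3.6 kcal/mol. Going from electronic energy to free energy (low modes after Grimme, 1 atm) at B3LYP-D3(BJ)/def2-SVP in the gas phase lowers the barrier, counted from the reactant at its lowest located minimum, by 3.7 kcal/mol.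

And how much hangs on the functional and basis set, with the structures left alone? With the saddle point and the minima on both sides kept as optimised at B3LYP-D3(BJ)/def2-SVP, the barrier in electronic energy above the reactant at its lowest located minimum in the gas phase comes to 21.8 kcal/mol at B3LYP-D3(BJ)/def2-SVP, 23.7 kcal/mol at B3LYP-D3(BJ)/6-31G(d), 27.1 kcal/mol at ωB97X-D/def2-SVP and 33.4 kcal/mol at ωB97M-V/def2-TZVP. Two of those steps can be taken singly. From B3LYP-D3(BJ)/def2-SVP to B3LYP-D3(BJ)/6-31G(d)//B3LYP-D3(BJ)/def2-SVP the barrier, counted from the reactant at its lowest located minimum, rises by 1.9 kcal/mol; both barriers are in electronic energy in the gas phase. From B3LYP-D3(BJ)/def2-SVP to ωB97X-D/def2-SVP//B3LYP-D3(BJ)/def2-SVP the barrier, counted from the reactant at its lowest located minimum, rises by 5.3 kcal/mol; both barriers are in electronic energy in the gas phase.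

Where does the step lead? The path ends with a reaction energy of -1.8 kcal/mol in electronic energy between the minima at the two ends of the path at ωB97M-V/def2-TZVP//B3LYP-D3(BJ)/def2-SVP in the gas phase. The geometry's own level has a reaction energy of -10.4 kcal/mol in electronic energy between the minima at the two ends of the path at B3LYP-D3(BJ)/def2-SVP in the gas phase. The separated products show a reaction energy of 9.6 kcal/mol in electronic energy between the separate, relaxed molecules of the two sides at ωB97M-V/def2-TZVP//B3LYP-D3(BJ)/def2-SVP in the gas phase. The blind forecast of -7.0 kcal/mol for the reaction energy in electronic energy between the separate, relaxed molecules of the two sides at ωB97M-V/def2-TZVP//B3LYP-D3(BJ)/def2-SVP in the gas phase was 16.6 kcal/mol too low.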